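You ask: in the step `C/[N+:5]([CH2-:6])=[CH:8]/C#N.CN(C)C(=O)[CH:9]=[CH2:4]>>CN(C)C(=O)[C@H:9]1[C@@H:8](C#N)[N:5](C)[CH2:6][CH2:4]1`, which bonds have to change, and what do two kinds of calculation give for its barrier?

The step drawn here, read from left to right, is a 1,3-dipolar cycloaddition of an azomethine ylide to an alkene.

Two bonds have to be made, C8-C9 and C6-C4, and C9-C4 and N5-C8 each drop to a single bond. Take the two molecules in turn and you can see where those bonds go. The ylide, `C/[N+:5]([CH2-:6])=[CH:8]/C#N`, offers a chain of three atoms: C6, N5 and C8. C6 is a methylene end with the formal negative charge. N5 carries the formal positive charge and a methyl group; it is drawn with a single bond to C6 and a double bond to C8. C8 bears one hydrogen and a cyano group. The alkene, `CN(C)C(=O)[CH:9]=[CH2:4]`, offers two carbons joined by the double bond. C9 bears one hydrogen and the dimethylamide group, whose nitrogen has two methyl groups, and C4 is a methylene end with two hydrogens.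

Now pair the ends. C8, the carbon with the cyano group, bonds to C9, the carbon with the dimethylamide group, and the methylene end C6 bonds to the methylene end C4. The transition state of this step has the shape exo, with the amide's carbonyl group s-cis to the reacting double bond C9-C4. The product, `CN(C)C(=O)[C@H:9]1[C@@H:8](C#N)[N:5](C)[CH2:6][CH2:4]1`, has a new five-membered ring of one nitrogen and four carbons and carries no formal charges. Its neighbouring stereocentres C8 and C9 each keep one hydrogen, with the cyano group on C8 and the dimethylamide group on C9.

The geometries come from B3LYP-D3(BJ)/def2-SVP; the barriers, electronic energies in the gas phase, count from the complex of the two partners. Counted from the separated molecules this step's barrier at B3LYP/def2-SVP is 4.1 kcal/mol: the two first bind to a complex 5.8 kcal/mol below them, and it is from that complex that the climb to the saddle point starts; so the barriers here count from it. Keep basis-set superposition in mind: with a double-zeta basis, partners that sit close use each other's basis functions, so the complex and the saddle point both come out a few kcal/mol too low relative to the separated molecules. At B3LYP/def2-SVP this step's barrier is 9.9 kcal/mol, at B3LYP-D3(BJ)/def2-SVP 7.4 kcal/mol: a move by -2.5 kcal/mol. For that change the class's median is -2.1 kcal/mol over 308 steps computed alike; eight of ten lie between -3.2 kcal/mol and -1.3 kcal/mol; this step lies inside that span. Add the class's median to a barrier at B3LYP/def2-SVP: in eight of ten or more of these steps the sum lay within 1.1 kcal/mol of the barrier at B3LYP-D3(BJ)/def2-SVP; on a next step of the class allow for as much. For this step the sum is 7.8 kcal/mol and the barrier at B3LYP-D3(BJ)/def2-SVP 7.4 kcal/mol: 0.4 kcal/mol apart, within the allowance; without the median added the miss is 2.5 kcal/mol; this step is itself among the 308 steps counted.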